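`C=C/[CH:4]=[C:3](C(=O)N(C)C)\[CH:8]=[CH:9]/[CH3:6]`

A: Start with the groups. C3 carries the dimethylamide group, C4 next to it carries a vinyl group, and C6 is a methyl end on C9.

B: Show me the step as drawn.

A: Here it is: `C=C/[CH:4]=[C:3](C(=O)N(C)C)\[CH:8]=[CH:9]/[CH3:6]>>C=C[CH2:4]/[C:3](C(=O)N(C)C)=[CH:8]\[CH:9]=[CH2:6]`

B: Which bonds change in that drawing?

A: C6-H6 breaks and the new bond H6-C4 forms. C3-C4 drops to a single bond and C9-C8 drops to a single bond. C8-C3 rises to a double bond, and so does C6-C9.

As drawn, from left to right, this step is a [1,5]-sigmatropic hydrogen shift.

B: What would one expect from the structures alone?

A: The forecaster reasoned that a carbon-hydrogen bond must stretch a good way before the new bond compensates. It judged that the dimethylamide group and the vinyl group should each lower the barrier slightly. The barrier was thus expected to sit a little under that of a bare parent. For the energy balance, the forecaster mistakenly reasoned that the product gains conjugation of the carbonyl with two double bonds, though the reactant already has such conjugation through C3-C4 and the vinyl group. It expected the lost alkene and the new terminal double bond to outweigh that supposed gain slightly, so the step should be mildly uphill.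

B: Then give me the conventions and the height.

A: Here the level is ωB97M-V/def2-TZVP//B3LYP-D3(BJ)/def2-SVP in the gas phase, energies are told in electronic energy and a barrier is measured from the reactant at its lowest located minimum, save where something else is named. The calculation arrives at a barrier that comes to 40.5 kcal/mol in electronic energy above the reactant at its lowest located minimum at ωB97M-V/def2-TZVP//B3LYP-D3(BJ)/def2-SVP in the gas phase. The blind forecast of 33.0 kcal/mol for the barrier in electronic energy above the reactant at its lowest located minimum at ωB97M-V/def2-TZVP//B3LYP-D3(BJ)/def2-SVP in the gas phase was 7.5 kcal/mol too low.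

B: That figure is bare electronic energy. What comes next?

A: Zero-point energy is the vibrational energy that a molecule retains even in its lowest vibrational state. Including it yields a barrier that comes to 37.5 kcal/mol in electronic energy with zero-point energy above the reactant at its lowest located minimum at ωB97M-V/def2-TZVP//B3LYP-D3(BJ)/def2-SVP in the gas phase.

B: And enthalpy?

A: For that kind of energy we have a barrier that comes to 36.8 kcal/mol in enthalpy above the reactant at its lowest located minimum at ωB97M-V/def2-TZVP//B3LYP-D3(BJ)/def2-SVP in the gas phase.

B: Free energy?

A: The harmonic treatment offers a barrier that comes to 38.5 kcal/mol in free energy (harmonic, 1 atm) above the reactant at its lowest located minimum at ωB97M-V/def2-TZVP//B3LYP-D3(BJ)/def2-SVP in the gas phase. Its other standard state offers a barrier that comes to 38.5 kcal/mol in free energy (harmonic, 1 M) above the reactant at its lowest located minimum at ωB97M-V/def2-TZVP//B3LYP-D3(BJ)/def2-SVP in the gas phase.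

B: How does the treatment of the low modes enter?

A: Handled after Grimme, they give a barrier that comes to 38.4 kcal/mol in free energy (low modes after Grimme, 1 atm) above the reactant at its lowest located minimum at ωB97M-V/def2-TZVP//B3LYP-D3(BJ)/def2-SVP in the gas phase. The other standard state then gives a barrier that comes to 38.4 kcal/mol in free energy (low modes after Grimme, 1 M) above the reactant at its lowest located minimum at ωB97M-V/def2-TZVP//B3LYP-D3(BJ)/def2-SVP in the gas phase.

B: Where does the step lead?

A: The path has a reaction energy that comes to 1.2 kcal/mol in electronic energy between the minima at the two ends of the path at B3LYP-D3(BJ)/def2-SVP in the gas phase. The refined energies show a reaction energy that comes to -0.2 kcal/mol in electronic energy between the minima at the two ends of the path at ωB97M-V/def2-TZVP//B3LYP-D3(BJ)/def2-SVP in the gas phase. The step also has a reaction energy that comes to 3.1 kcal/mol in electronic energy between the reactant and the product, each at its lowest located minimum at ωB97M-V/def2-TZVP//B3LYP-D3(BJ)/def2-SVP in the gas phase. The blind forecast of 3.0 kcal/mol for the reaction energy in electronic energy between the reactant and the product, each at its lowest located minimum at ωB97M-V/def2-TZVP//B3LYP-D3(BJ)/def2-SVP in the gas phase was 0.1 kcal/mol too low, which counts as a hit.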